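The bonds to make and break belong to this reaction, `Brc1ccc([C:2]#[N+:7][CH-:10][C:5]2=[C:9]([CH3:6])CCC2)cc1>>Brc1ccc(/[CH:2]=[N:7]/[CH:10]=[C:5]2/CCC[C:9]2=[CH2:6])cc1`: H6-C2 is new on the product side, and H6-C6 is gone. The step drawn here, read from left to right, is a [1,6] shift of hydrogen from a methyl group, cis to the dipole on the far carbon of the vinyl group, to the nitrile carbon of a C-vinyl nitrile ylide, giving a 2-azatriene. The reactant is one neutral molecule with two formal charges, a plus on N7 and a minus on C10. Its five-membered carbon ring holds the double bond C9-C5. C9 bears the methyl group C6, and H6 is one of the three hydrogens of that methyl group. In the reactant C2 has a triple bond to nitrogen and bears a para-bromophenyl group. The six atoms C6, C9, C5, C10, N7 and C2 form an open chain, and H6 leaves one end of it and arrives at the other. C6 is a methylene end in the product, with two hydrogens. C6-C9 rises to a double bond outside the ring. C9-C5 drops to a single bond. C5-C10 rises to a double bond, also outside the ring, and C5 and C9 are neighbouring ring carbons that each carry one of these two double bonds. The carbon-nitrogen triple bond at C2 is drawn as a double bond in the product, where C2 holds the former H6. The product is again one neutral molecule, now with no formal charges at all, and the plus on N7 and the minus on C10 are gone.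

For both reaction energies the reactant side's energy is taken off the product side's: a difference between the reactant and the product, each at its lowest located minimum; the class is one in which one molecule becomes another; the geometries, the harmonic frequencies and the energies all come from one level, B3LYP-D3(BJ)/def2-SVP in the gas phase; free energies are for ideal gases at 298.15 K, each species at 1 atm; the entropy term of a correction is minus that temperature times the change of entropy, so a loss of entropy gives it a plus sign. In electronic energy the reaction energy is -22.2 kcal/mol, in free energy -20.2 kcal/mol: this step's correction comes to +2.0 kcal/mol. The entropy term alone comes to +1.6 kcal/mol: as many molecules leave as entered, and what changes is mostly vibration; the remaining +0.4 kcal/mol of the correction comes from zero-point energy and thermal enthalpy. Over all 17,607 computed steps in which one molecule becomes another, whatever their class, none larger than 26 non-hydrogen atoms, the correction has a median of +0.1 kcal/mol, and four in five lie between -1.6 kcal/mol and +3.1 kcal/mol; so the rule by the count of molecules reads, for a step of no known class: its electronic reaction energy unchanged, with 3.0 kcal/mol as the margin. The 166 steps counted for this class have their median correction at +2.2 kcal/mol, and four in five of the corrections lie between +1.3 kcal/mol and +3.2 kcal/mol; this step's own correction lies inside that range. With the class known, add 2.2 kcal/mol to a further step's electronic reaction energy to get the one in free energy, with a margin of 1.0 kcal/mol, that range's farthest reach from its median, which covers at least four in five of the counted steps; the two margins come from how far the corrections scatter; the error of the level itself is in neither. On this step the rule by the count of molecules adds nothing: -22.2 kcal/mol against -20.2 kcal/mol computed, 2.0 kcal/mol apart, inside the count's margin of 3.0 kcal/mol. The class's rule, worked likewise: -22.2 kcal/mol plus 2.2 kcal/mol gives -20.0 kcal/mol, and that lies 0.2 kcal/mol from the computed -20.2 kcal/mol, inside the class's margin of 1.0 kcal/mol; here the class's rule comes nearer.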